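Which bonds have to be made and broken, atom label by atom label, in `N#CC[C:3]#[N+:1][S-:7].CO[C@H](C)[CH:4]=[O:2]>>CO[C@H](C)[C@H:4]1[C:3](CC#N)=[N:1][S:7][O:2]1`? The step drawn here, read from left to right, is a 1,3-dipolar cycloaddition of a nitrile sulfide to a carbonyl group. This way round is one of two ways in which these two partners could add; calculation alone does not settle which way such partners take in an experiment. Two bonds form: C3-C4 and S7-O2. What do you have on the left? There stands `N#CC[C:3]#[N+:1][S-:7]`, the nitrile sulfide: C3 is triply bonded to N1, N1 carries a formal plus charge, and S7, bonded to N1, carries a formal minus charge. A cyanomethyl group sits on C3. Its partner, `CO[C@H](C)[CH:4]=[O:2]`, is an aldehyde: C4 bears one hydrogen and is double-bonded to O2, and its remaining neighbour is a stereocentre carrying a methoxy group and a methyl group. What do you have on the right? One neutral molecule, `CO[C@H](C)[C@@H:4]1[O:2][S:7][N:1]=[C:3]1CC#N`, with a five-membered ring of one oxygen, one sulfur, one nitrogen and two carbons. And what has gone? C4-O2 drops to a single bond, and C3-N1, drawn triple on the left, is drawn double on the right. C4 carries four different substituents in the product and is drawn as a stereocentre. A reaction energy is the difference between the separate, relaxed molecules of the two sides; the comparison is of electronic energies in the gas phase; the geometries come from B3LYP-D3(BJ)/def2-SVP and stay the same at both levels. This step's reaction energy reads -26.7 kcal/mol at B3LYP-D3(BJ)/def2-SVP and -36.7 kcal/mol at ωB97M-V/def2-TZVP, a shift of -10.0 kcal/mol. In this class, with 63 steps counted, the median shift is -8.3 kcal/mol, with eight of ten between -10.0 kcal/mol and -6.9 kcal/mol; this step, not one of those counted, lies at the lower end of that span. With a further step of this class in hand, the reaction energy at ωB97M-V/def2-TZVP is estimated as the one at B3LYP-D3(BJ)/def2-SVP less 8.3 kcal/mol; 1.7 kcal/mol is the margin (how far that span reaches from its median); the margin tells how well the one level can stand in for the other in this class, not how accurate either is. Worked on this step, -26.7 kcal/mol less 8.3 kcal/mol makes -35.0 kcal/mol; at ωB97M-V/def2-TZVP the calculation gives -36.7 kcal/mol; the difference, 1.7 kcal/mol, is inside the margin.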